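The forecaster had the drawn structures and the bonds that change, with every number of the calculation withheld. The step is drawn as `C/[N+:7]([CH2-:5])=[CH:2]/C.C[C:1](C)=[CH:9]CC#N>>C[N:7]1[CH2:5][C:1](C)(C)[C@H:9](CC#N)[C@H:2]1C`. The step drawn here, read from left to right, is a 1,3-dipolar cycloaddition of an azomethine ylide to an alkene. Here partner A is `[CH2-:5]/[N+:7](C)=[CH:2]\C`, which bears C2, C5 and N7, and partner B is `C[C:1](C)=[CH:9]CC#N`, which bears C1 and C9. In partner A, N7 carries a methyl group and a formal positive charge, and it is flanked by C5, a methylene end with a formal negative charge, and by C2, which bears a methyl group. In partner B, C1 carries two methyl groups and is double-bonded to C9, which bears a hydrogen and the cyanomethyl arm. The cyano group stands one methylene away from that double bond. C2-C9 and C5-C1 form, C2-N7 and C9-C1 each drop to a single bond, and a ring of five atoms closes through N7, C5, C1, C9 and C2.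

The forecaster reasoned that the methylene spacer insulated the cyano group from the alkene. The forecaster judged the alkene unactivated and the nonstabilized ylide highly reactive. A barrier larger than for an electron-poor partner would follow from this, and the two methyl groups on C1 should add a further cost. The two new bonds were expected to be unequal. The forecaster expected C5-C1 to lag because C1 becomes quaternary. The forecaster reasoned that C2 and C9 bore fewer groups, so that C2-C9 could be the tighter contact. The forecaster concluded that the transition state would be central, with one bond advanced and the other only beginning.

The optimised saddle point has a C2-C9 distance of 2.46 Å at the transition state. The forecast of 2.20 Å for C2-C9 proved 0.26 Å too short. At the methylene end, the same structure has a C5-C1 distance of 2.45 Å. The forecast of 2.50 Å for C5-C1 proved 0.05 Å too long, which counts as a hit.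

Bond orders are Wiberg bond orders in the IAO basis and charges are IAO charges, at B3LYP-D3(BJ)/def2-SVP. The two forming bonds carry a bond order of 0.25 for C2-C9 at the transition state and a bond order of 0.27 for C5-C1. C2-C9 has covered 25% of the way to its product bond order, and C5-C1 has covered 27% of the way to its product bond order. The two forming bonds have made 26% of their change in bond order on average. The blind forecast that the transition state would be central does not hold: this is an early transition state. The bonds of the ylide and the alkene stand at a bond order of 1.31 for C2-N7 at the transition state, a bond order of 1.58 for C9-C1 and a bond order of 1.31 for C5-N7. C5-C1 and C2-C9 are about equally far along at the transition state, with a synchronicity of 0.97 at the transition state. Along the path the bonds change in one stage, and along the path C5-C1 and C2-C9 change together.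

The separate partners have the HOMO of partner A at -4.1 eV at B3LYP-D3(BJ)/def2-SVP and the LUMO of partner B at -0.1 eV at B3LYP-D3(BJ)/def2-SVP. The gap from the HOMO of partner B to the LUMO of partner A at B3LYP-D3(BJ)/def2-SVP, 7.3 eV, is larger than the gap from the HOMO of partner A to the LUMO of partner B at B3LYP-D3(BJ)/def2-SVP, 3.9 eV. In the transition structure, partner A has given up 0.15 e of charge at the transition state, and partner B has taken up 0.15 e of charge at the transition state.

The energies come next, and energies are given in enthalpy at ωB97M-V/def2-TZVP//B3LYP-D3(BJ)/def2-SVP in the gas phase and a barrier is counted from the complex of the two partners, unless something else is named. The calculation assigns 8.9 kcal/mol of electronic energy to distort partner A into its transition-state shape at B3LYP-D3(BJ)/def2-SVP in the gas phase. Beside it stands 7.8 kcal/mol of electronic energy to distort partner B into its transition-state shape at B3LYP-D3(BJ)/def2-SVP in the gas phase. Against these stands an electronic interaction energy of -16.4 kcal/mol between the two distorted partners at the transition state at B3LYP-D3(BJ)/def2-SVP in the gas phase. The whole step has a reaction energy of -63.6 kcal/mol in enthalpy between the minima at the two ends of the path at ωB97M-V/def2-TZVP//B3LYP-D3(BJ)/def2-SVP in the gas phase. How high is the climb to the saddle point? With the saddle point and the minima on both sides kept as optimised at B3LYP-D3(BJ)/def2-SVP, the barrier in enthalpy above the complex of the two partners in the gas phase comes to 6.9 kcal/mol at B3LYP-D3(BJ)/def2-SVP, 6.0 kcal/mol at B3LYP-D3(BJ)/6-31G(d), 6.5 kcal/mol at M06-2X/6-31G(d), 6.0 kcal/mol at PBE0-D3(BJ)/def2-SVP and 9.0 kcal/mol at ωB97M-V/def2-TZVP. The blind forecast of 18.0 kcal/mol for the barrier in enthalpy above the complex of the two partners at ωB97M-V/def2-TZVP//B3LYP-D3(BJ)/def2-SVP in the gas phase proved 9.0 kcal/mol too high.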